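`CCC(=O)C[C:2](CC(=O)CC)=[O+:1][O-:5]`

I look at C2 before anything else. It carries two methylene arms, and each arm leads to a ketone carbonyl with an ethyl group on its other side. The two arms are identical as drawn, so nothing tells them apart. C2 is also double-bonded to O1. O1 bears the formal plus charge and is bonded to O5, which bears the formal minus charge. Neither ketone carbonyl changes anywhere in the drawing. The step as drawn is `CCC(=O)C[C:2](CC(=O)CC)=[O+:1][O-:5]>>CCC(=O)C[C:2]1(CC(=O)CC)[O:1][O:5]1`.

As drawn, from left to right, this step is a closure of a carbonyl oxide to a dioxirane.

Now I read the bonds. C2-O5 forms. C2-O1 drops to a single bond. The formal charges are gone on the right-hand side. The product as drawn holds a three-membered ring of one carbon and two oxygens.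

I have two questions. How high is the barrier to closing C2-O5? How far does that number differ from one level to another? The saddle point and the minima on both sides were optimised at B3LYP-D3(BJ)/def2-SVP. Every other level is a single point on those structures.

I fix the convention before I touch any energy: barriers are counted from the reactant at its lowest located minimum; unless something else is named they are given in electronic energy, in the gas phase, at B3LYP-D3(BJ)/def2-SVP.

I take the shifts now and the barriers afterwards. I start with a level that has another basis set.

Going from B3LYP-D3(BJ)/def2-SVP to B3LYP/6-31G(d)//B3LYP-D3(BJ)/def2-SVP, in electronic energy in the gas phase, moves the barrier, counted from the reactant at its lowest located minimum, by 0.7 kcal/mol, which counts as about the same (this shift includes the effect of dropping the dispersion correction).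

I note that and move on. Now comes a different functional with a different basis set.

Going from B3LYP-D3(BJ)/def2-SVP to PBE0-D3(BJ)/def2-TZVP//B3LYP-D3(BJ)/def2-SVP, in electronic energy in the gas phase, moves the barrier, counted from the reactant at its lowest located minimum, by 0.4 kcal/mol, which counts as about the same.

One more remains. This one is a third functional, on the basis set used for the optimisation.

Going from B3LYP-D3(BJ)/def2-SVP to ωB97X-D/def2-SVP//B3LYP-D3(BJ)/def2-SVP, in electronic energy in the gas phase, raises the barrier, counted from the reactant at its lowest located minimum, by 1.4 kcal/mol.

That settles the shifts. Now I want the barriers themselves, level by level, and I begin with the level of the optimisation. The calculation gives a barrier in electronic energy above the reactant at its lowest located minimum at B3LYP-D3(BJ)/def2-SVP in the gas phase that comes to 22.6 kcal/mol. Next I write down a barrier in electronic energy above the reactant at its lowest located minimum at B3LYP/6-31G(d)//B3LYP-D3(BJ)/def2-SVP in the gas phase that comes to 21.9 kcal/mol. Then comes a barrier in electronic energy above the reactant at its lowest located minimum at B3LYP/def2-SVP//B3LYP-D3(BJ)/def2-SVP in the gas phase that comes to 23.6 kcal/mol. After that I have a barrier in electronic energy above the reactant at its lowest located minimum at PBE0-D3(BJ)/def2-TZVP//B3LYP-D3(BJ)/def2-SVP in the gas phase that comes to 22.2 kcal/mol. My barrier series ends with a barrier in electronic energy above the reactant at its lowest located minimum at ωB97X-D/def2-SVP//B3LYP-D3(BJ)/def2-SVP in the gas phase that comes to 24.0 kcal/mol.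

One question is left. How does the closed ring stand against the open reactant? I keep the same order of levels. The computed series opens with a reaction energy of -18.7 kcal/mol in electronic energy between the separate, relaxed molecules of the two sides at B3LYP-D3(BJ)/def2-SVP in the gas phase. Next stands a reaction energy of -17.9 kcal/mol in electronic energy between the separate, relaxed molecules of the two sides at B3LYP/6-31G(d)//B3LYP-D3(BJ)/def2-SVP in the gas phase. Then comes a reaction energy of -16.7 kcal/mol in electronic energy between the separate, relaxed molecules of the two sides at B3LYP/def2-SVP//B3LYP-D3(BJ)/def2-SVP in the gas phase. After that I have a reaction energy of -20.8 kcal/mol in electronic energy between the separate, relaxed molecules of the two sides at PBE0-D3(BJ)/def2-TZVP//B3LYP-D3(BJ)/def2-SVP in the gas phase. I close with a reaction energy of -23.3 kcal/mol in electronic energy between the separate, relaxed molecules of the two sides at ωB97X-D/def2-SVP//B3LYP-D3(BJ)/def2-SVP in the gas phase.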